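`C[CH2:7][OH:1].Fc1cc(F)cc([N:3]=[CH2:8])c1>>C[CH:7]=[O:1].Fc1cc(F)cc([NH:3][CH3:8])c1` is the 3,5-difluorophenyl member, and `C[CH2:7][OH:1].CC(C)[N:3]=[CH2:8]>>C[CH:7]=[O:1].CC(C)[NH:3][CH3:8]` is the isopropyl member. As drawn, from left to right, either reaction is an uncatalysed transfer of two hydrogens from an alcohol to an imine.

The single change between the two structures is the group on N3: a 3,5-difluorophenyl ring in the 3,5-difluorophenyl member, an isopropyl group in the isopropyl member. Everything else in the drawings is common to both. The alcohol is ethanol, in which C7 carries O1, a methyl group and two hydrogens, one of them H7, and O1 carries H1. The imine has a double bond between N3 and the methylene carbon C8. Two bonds form, H7-C8 and H1-N3. Two bonds break, H7-C7 and O1-H1. C7-O1 rises to a double bond and C8-N3 drops to a single bond. The varied group is bonded directly to N3, the atom that takes up H1, and it stands two bonds from C8. In the 3,5-difluorophenyl member, the two fluorine atoms sit on the ring carbons meta to the carbon bonded to N3. In the isopropyl member, N3 is bonded to a carbon bearing two methyl groups and one hydrogen. The products are acetaldehyde and a secondary amine in which C8 has become a methyl group on N3.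

No lower barrier is named where the two lie within 1.0 kcal/mol; every barrier below is an electronic energy in the gas phase; a barrier means, for both members, the height above the separated molecules; both levels use one set of geometries, optimised at B3LYP-D3(BJ)/def2-SVP. At B3LYP-D3(BJ)/def2-SVP the barrier is 15.7 kcal/mol for the 3,5-difluorophenyl member and 17.3 kcal/mol for the isopropyl member; the 3,5-difluorophenyl member's is the lower by 1.6 kcal/mol. The barriers at B3LYP-D3(BJ)/def2-TZVP are 21.8 kcal/mol for the 3,5-difluorophenyl member and 23.3 kcal/mol for the isopropyl member; between the two lies a gap of 1.5 kcal/mol, the 3,5-difluorophenyl member being the lower. The barriers move by +6.1 kcal/mol for the 3,5-difluorophenyl member and by +6.0 kcal/mol for the isopropyl member between B3LYP-D3(BJ)/def2-SVP and B3LYP-D3(BJ)/def2-TZVP; taken as the isopropyl member's barrier less the 3,5-difluorophenyl member's, the gap is +1.6 kcal/mol at B3LYP-D3(BJ)/def2-SVP and +1.5 kcal/mol at B3LYP-D3(BJ)/def2-TZVP, a move of 0.1 kcal/mol. For the 192 pairs counted in this class, which 189 reactions make up, the same change of level moves a barrier by 5.8 kcal/mol in the median and a pair's gap by 0.3 kcal/mol, sizes without sign; eight of ten gaps move by 0.8 kcal/mol or less; where the gap is called at B3LYP-D3(BJ)/def2-SVP, in 103 pairs, the order holds at B3LYP-D3(BJ)/def2-TZVP in 87, turns in none and is too close to call in 16; this pair is among those counted. If a further pair of this class is in question, carry the gap over from B3LYP-D3(BJ)/def2-SVP to B3LYP-D3(BJ)/def2-TZVP unchanged and allow 0.8 kcal/mol, which covers eight cases of ten; the barriers themselves move at least twice as far: 5.8 kcal/mol in the median against 0.3 kcal/mol; these numbers are on the change of level alone, not on how true either level is. Here the gap moves by 0.1 kcal/mol, which is within the allowance of 0.8 kcal/mol; the pair's order holds: the 3,5-difluorophenyl member has the lower barrier at B3LYP-D3(BJ)/def2-SVP and at B3LYP-D3(BJ)/def2-TZVP.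

How often such an estimate holds was counted on some computed cases of the class; for further cases it may hold less often.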